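Reading the drawing as a synthetic chemist, I start with what hangs on the ring: an ethyl ester, a methyl ester and a methyl group on nitrogen, all visible in `CCOC(=O)[C:2]1=[C:1](C(=O)OC)[C:6](=[O:10])[C:9](=[O:4])[N:7]1C>>CCOC(=O)/[C:2]([C:1](C(=O)OC)=[C:6]=[O:10])=[N:7]\C.[C-:9]#[O+:4]`.

As drawn, from left to right, this step is a loss of carbon monoxide from a pyrrole-2,3-dione to an imidoylketene.

The ring of the starting material has five atoms: N7, C2, C1, C6 and C9. C2 carries the ethyl ester and is bonded to N7. C1 carries the methyl ester and is joined to C2 by the one carbon-carbon double bond of the ring. N7 carries the methyl group and has C2 and C9 as its ring neighbours. C6 and C9 are carbonyl carbons bonded to each other, C6 with O10 and C9 with O4. C6 is attached to C1, and C9 is the amide-type carbon on N7. Neither carbonyl carbon bears a further substituent, and no ring atom bears a hydrogen.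

Two bonds break: N7-C9 and C9-C6. These are the two ring bonds at C9, so the ring opens and C9 leaves with O4 as carbon monoxide. One molecule goes in and two come out. No pair of atoms that were apart in the starting material becomes bonded, and no hydrogen moves. The remaining changes are changes of bond order. C9-O4 rises to a triple bond. N7-C2 rises to a double bond, which makes an imine carbon of C2, still bearing the ethyl ester, and leaves N7 with its methyl group. C6-C1 rises to a double bond, and C1-C2 drops to a single bond. C1 keeps the methyl ester and is now the substituted end of the ketene. C6-O10 is drawn as a double bond on both sides.

Counted from the reactant at its lowest located minimum; in this class one molecule passes through the saddle point; all at B3LYP-D3(BJ)/def2-SVP, geometries and harmonic frequencies too, as an ideal gas at 298.15 K and 1 atm.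

Added here are the changes in zero-point energy and thermal enthalpy and the entropy term, which is minus the temperature times the change in entropy.

This reaction's barrier: 42.8 kcal/mol in electronic energy, 38.2 kcal/mol in free energy; the correction is -4.6 kcal/mol.

By itself the entropy term is -2.0 kcal/mol: on one molecule's way to the saddle point, translation and nearly all rotation stay as they were.

176 reactions of the class are counted: their median correction is -4.8 kcal/mol, and four of five run from -5.5 kcal/mol to -4.2 kcal/mol; here it lies inside that range.

Taking 4.8 kcal/mol off the electronic barrier of each of these reactions gave the one in free energy to within 0.7 kcal/mol in at least four cases in five: the margin to keep.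

What the median correction gives here, 38.0 kcal/mol, misses the computed 38.2 kcal/mol by 0.2 kcal/mol: inside the margin.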